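Notes on one silyl step, for later. The forecaster could see the structures, the bonds that change, the level and the medium, and it could see no number of the calculation. Start where it started, with the drawing: `FC(F)(F)[C:8]1=[CH:7][CH:2]=[CH:6][C@H:1]1[SiH3:5]>>FC(F)(F)[C@:8]1([SiH3:5])[CH:7]=[CH:2][CH:6]=[CH:1]1`. The step drawn here, read from left to right, is a [1,5]-sigmatropic shift of a silyl group around a cyclopentadiene ring.

The ring has five atoms. In the reactant C1 is the saturated ring carbon, and it bears the silyl group and one hydrogen. Its ring neighbour C8 bears the trifluoromethyl group and is doubly bonded to C7, and the other double bond of the ring joins C2 and C6. Si5-C8 forms and Si5-C1 breaks. C1-C6 rises to a double bond, C7-C2 rises to a double bond, and C8-C7 and C2-C6 each drop to a single bond. On the right C8 carries both the silyl group and the trifluoromethyl group, and C1 is a doubly bonded carbon.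

The forecaster pictured silicon sliding over the ring edge with partial bonds to both carbons. It reasoned that silicon would tolerate that bridging geometry well. It expected a barrier below what a carbon-centred migration would need. The forecaster argued that the product would lie above the reactant because C8 would become a quaternary carbon and the trifluoromethyl group would leave conjugation with the diene. It inferred that the transition state would be displaced toward the product. It expected the barrier to be higher than for the same shift without the trifluoromethyl group. Both partial bonds should be stretched beyond a normal silicon-carbon single bond. The forecaster judged that Si5-C1 would be the longer of the two. The forecaster concluded that the transition state would be late.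

Now the calculation. Barriers are counted from the reactant at its lowest located minimum; unless something else is named they are given in electronic energy, in the gas phase, at ωB97M-V/def2-TZVP//B3LYP-D3(BJ)/def2-SVP. For the two sides of the step, the calculation has a reaction energy in electronic energy between the separate, relaxed molecules of the two sides at ωB97M-V/def2-TZVP//B3LYP-D3(BJ)/def2-SVP in the gas phase that comes to 1.3 kcal/mol. The climb to the saddle point comes out as a barrier in electronic energy above the reactant at its lowest located minimum at ωB97M-V/def2-TZVP//B3LYP-D3(BJ)/def2-SVP in the gas phase that comes to 13.8 kcal/mol. The blind forecast of 17.0 kcal/mol for the barrier in electronic energy above the reactant at its lowest located minimum at ωB97M-V/def2-TZVP//B3LYP-D3(BJ)/def2-SVP in the gas phase was 3.2 kcal/mol too high.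

Next, the geometry of that saddle point, which has a single imaginary frequency of 330i cm-1. On the breaking side, the path opens with an Si5-C1 distance of 1.93 Å at the reactant end of the path, and the optimised saddle point has an Si5-C1 distance of 2.16 Å at the transition state. The forecast of 2.33 Å for Si5-C1 was 0.17 Å too long. The forming side closes the path with an Si5-C8 distance of 1.94 Å at the product end of the path, and the optimised saddle point has an Si5-C8 distance of 2.18 Å at the transition state. The forecast of 2.24 Å for Si5-C8 was 0.06 Å too long, which counts as a hit.

Charges and bond orders come next. By bond order is meant the Wiberg bond order in the IAO basis, by charge the IAO charge, at B3LYP-D3(BJ)/def2-SVP. Si5 opens with a charge of 0.65 e on Si5 at the reactant end of the path, and the saddle point has a charge of 0.69 e on Si5 at the transition state. For C1 the pair is a charge of -0.36 e on C1 at the reactant end of the path and a charge of -0.24 e on C1 at the transition state. For C8 the pair is a charge of -0.08 e on C8 at the reactant end of the path and a charge of -0.16 e on C8 at the transition state.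

Around the ring, the optimised structure has a bond order of 1.36 for C1-C6 and a bond order of 1.46 for C7-C2. Beside these stand a bond order of 1.31 for C8-C7 and a bond order of 1.43 for C2-C6. The two bonds to silicon show a bond order of 0.40 for Si5-C8 and a bond order of 0.43 for Si5-C1. Along the path the bonds change in one stage. Si5-C8 has made 50% of its change in bond order at the transition state, and Si5-C1 has made 50% of its change in bond order. The two bonds come with a synchronicity of 1.00 at the transition state. The blind forecast that the transition state would be late does not hold: the saddle point is central.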